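Question: for the rearrangement below, what barrier does each level of theory give on one set of optimised structures, and by how much does each barrier differ from the one at the level used for the optimisation?

The step as drawn is `CNC(=O)[c:11]1[cH:13][cH:10][c:4]([O:7][CH2:1]/[CH:3]=[CH:8]/C)[cH:12][cH:9]1>>CNC(=O)[C:11]1=[CH:13][C@@H:10]([C@H:8](C)[CH:3]=[CH2:1])[C:4](=[O:7])[CH:12]=[CH:9]1`. The reactant has a six-membered carbon ring. O7 sits on the ring carbon C4 and carries a four-carbon chain: C1 is a methylene end bonded to O7, C3 and C8 share the double bond of the chain, and C8 bears a methyl group. C10 stands next to C4 on the ring and carries a hydrogen. The methylamide group sits on C11, across the ring from C4.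

As drawn, C10-C8 forms and O7-C1 breaks. C4-O7 rises to a double bond, C1-C3 rises to a double bond, and C3-C8 drops to a single bond. On the ring, C10-C4 and C10-C13 each drop to a single bond, while C13-C11 and C9-C12 each rise to a double bond. C10 ends up bearing both a hydrogen and the new side chain, and C4 becomes a ketone carbon.

The step drawn here, read from left to right, is a Claisen-type [3,3]-sigmatropic rearrangement of an allyl vinyl or allyl aryl ether, sulfide or amine.

The saddle point and the minima on both sides were optimised at B3LYP-D3(BJ)/def2-SVP in the gas phase, and every other level is a single point on those structures. At the saddle point, six of the ten labelled atoms form a ring, in a chair. How high is the barrier at the level of the optimisation, and what do the single points give?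

For the energies, unless something else is named, an energy here is an electronic energy at B3LYP-D3(BJ)/def2-SVP in the gas phase, and a barrier is counted from the reactant at its lowest located minimum. The calculation gives a barrier of 33.9 kcal/mol in electronic energy above the reactant at its lowest located minimum at B3LYP-D3(BJ)/def2-SVP in the gas phase. The first single point brings a barrier of 32.3 kcal/mol in electronic energy above the reactant at its lowest located minimum at B3LYP-D3(BJ)/6-31G(d)//B3LYP-D3(BJ)/def2-SVP in the gas phase. The second carries a barrier of 42.1 kcal/mol in electronic energy above the reactant at its lowest located minimum at M06-2X/6-31G(d)//B3LYP-D3(BJ)/def2-SVP in the gas phase. The third yields a barrier of 39.6 kcal/mol in electronic energy above the reactant at its lowest located minimum at M06-2X/6-311+G(d,p)//B3LYP-D3(BJ)/def2-SVP in the gas phase. The fourth single point ends on a barrier of 39.9 kcal/mol in electronic energy above the reactant at its lowest located minimum at ωB97M-V/def2-TZVP//B3LYP-D3(BJ)/def2-SVP in the gas phase.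

Where does the product stand against the reactant at each level? The level of the optimisation has a reaction energy in electronic energy between the reactant and the product, each at its lowest located minimum at B3LYP-D3(BJ)/def2-SVP in the gas phase that comes to 15.1 kcal/mol. The first single point brings a reaction energy in electronic energy between the reactant and the product, each at its lowest located minimum at B3LYP-D3(BJ)/6-31G(d)//B3LYP-D3(BJ)/def2-SVP in the gas phase that comes to 14.4 kcal/mol. The second carries a reaction energy in electronic energy between the reactant and the product, each at its lowest located minimum at M06-2X/6-31G(d)//B3LYP-D3(BJ)/def2-SVP in the gas phase that comes to 16.6 kcal/mol. The third yields a reaction energy in electronic energy between the reactant and the product, each at its lowest located minimum at M06-2X/6-311+G(d,p)//B3LYP-D3(BJ)/def2-SVP in the gas phase that comes to 14.4 kcal/mol. The fourth ends on a reaction energy in electronic energy between the reactant and the product, each at its lowest located minimum at ωB97M-V/def2-TZVP//B3LYP-D3(BJ)/def2-SVP in the gas phase that comes to 12.8 kcal/mol.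

How far does each barrier lie from the one at the level of the optimisation? Taking the single points in the order used above, set against B3LYP-D3(BJ)/def2-SVP, B3LYP-D3(BJ)/6-31G(d)//B3LYP-D3(BJ)/def2-SVP lowers the barrier, counted from the reactant at its lowest located minimum, by 1.6 kcal/mol, both in electronic energy in the gas phase. For the second single point, set against B3LYP-D3(BJ)/def2-SVP, M06-2X/6-31G(d)//B3LYP-D3(BJ)/def2-SVP raises the barrier, counted from the reactant at its lowest located minimum, by 8.2 kcal/mol, both in electronic energy in the gas phase. For the third, set against B3LYP-D3(BJ)/def2-SVP, M06-2X/6-311+G(d,p)//B3LYP-D3(BJ)/def2-SVP raises the barrier, counted from the reactant at its lowest located minimum, by 5.7 kcal/mol, both in electronic energy in the gas phase. Finally, set against B3LYP-D3(BJ)/def2-SVP, ωB97M-V/def2-TZVP//B3LYP-D3(BJ)/def2-SVP raises the barrier, counted from the reactant at its lowest located minimum, by 6.0 kcal/mol, both in electronic energy in the gas phase.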